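`C1N(C)CCN(C1)c1nc(n[c:4]([Cl:7])c1SC)N(C)C.C[S-:8]`

In the substrate `N1(C)CCN(CC1)c1c(SC)[c:4]([Cl:7])nc(N(C)C)n1`, C4 carries the chlorine Cl7 and has two ring neighbours: a ring nitrogen and the ring carbon that bears the methylthio group. The ring has six atoms, two of them nitrogen. The carbon between those two nitrogens bears the dimethylamino group, and the carbon beside the methylthio group bears the piperazine ring through one of its nitrogens. The methanethiolate carries its formal negative charge on S8. The reaction as drawn is `C1N(C)CCN(C1)c1nc(n[c:4]([Cl:7])c1SC)N(C)C.C[S-:8]>>C1N(C)CCN(C1)c1nc(N(C)C)n[c:4]([S:8]C)c1SC.[Cl-:7]`. The step is an attack of an anionic nucleophile at an aromatic carbon that bears a halogen. C4-S8 forms and C4-Cl7 breaks. In the product, C4 bears a methylthio group of its own, next to the one present in the substrate, and the chlorine appears as chloride.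

The forecaster reasoned that the ring nitrogens should activate C4 by sharing the incoming negative charge. It reasoned that the dimethylamino group and the piperazine nitrogen should work against this by pushing electron density into the ring. The forecaster reasoned that an electron-rich ring and a good leaving group would allow no stable addition intermediate. The forecaster expected a fairly balanced transition state. C4-S8 should be somewhat longer than a normal aryl sulfide bond. C4-Cl7 should be stretched, since negative charge should begin to move onto the chlorine. The forecaster thought that donor deactivation would raise the barrier and that the ring nitrogens and polarisable sulfur neighbours would lower it.

As reference lengths, the calculation places C4-Cl7 at 1.75 Å at the reactant end of the path and C4-S8 at 1.76 Å at the product end of the path. The saddle point shows 2.54 Å for C4-S8 and 1.77 Å for C4-Cl7 at the saddle point. Now the forming bond. The forecast of 2.15 Å for C4-S8 proved 0.39 Å too short. For the breaking bond, the guess of 2.08 Å for C4-Cl7 turned out 0.31 Å too long. Bond orders (Wiberg) and charges are from GFN2-xTB. In these terms the saddle point has C4-S8 with a bond order of 0.31 in the transition structure and C4-Cl7 with a bond order of 0.92.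

Which partner gives electrons? The methanethiolate has given up charge at the transition state, and the substrate has taken up charge at the transition state.

How high is the climb to this saddle point? The scale is gas-phase electronic energy, from the complex of both partners, if nothing else is said. A neural network potential named OrbMol v2 yielded both geometries and energies. The calculation arrives at a barrier that comes to 10.9 kcal/mol. The blind guess of 17.0 kcal/mol for the barrier came out 6.1 kcal/mol too high. On the product side stands a reaction energy of -27.8 kcal/mol from one end of the path to the other, with the products still together as one complex. A single initial conformer underlies the barrier. The potential mimics ωB97M-V/def2-TZVPD. The energy of the saddle point was lowered by three tenths of a kcal/mol, to match DFT on similar steps.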